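In the reaction `F[C:9](=[CH2:2])[CH:5]=[O:3].C1CO[CH:8]=[CH:1]C1>>F[C:9]1=[CH:5][O:3][C@H:1]2CCCO[C@H:8]2[CH2:2]1`, which bonds have to be made and broken, and how high is the barrier?

As drawn, from left to right, this step is a hetero-Diels-Alder reaction of a heterodiene with an alkene.

Two bonds have to be made: C2-C8 and O3-C1. Of the double bonds as drawn, C2-C9 drops to a single bond, C5-O3 drops to a single bond, and C8-C1 drops to a single bond. C9-C5, drawn single, rises to a double bond. The heterodiene is the chain C2, C9, C5, O3 of a small unsaturated aldehyde: C2 is a terminal methylene carbon, C9 carries the fluorine, C5 is the aldehyde carbon with its hydrogen, and O3 is the carbonyl oxygen. The alkene lies inside a six-membered ring that also holds one oxygen atom. C8 bears that ring oxygen and one hydrogen, and C1 bears a ring methylene carbon and one hydrogen. The product holds a new six-membered ring, which shares C8 and C1 with the older ring. C2 is now a methylene carbon between C8 and C9, and O3 now joins C5 to C1.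

Both barriers count from the separated molecules, at B3LYP-D3(BJ)/def2-SVP, with geometries and harmonic frequencies of that level, as ideal gases at 298.15 K and 1 atm each; in this class two molecules meet at the saddle point. A free energy of activation holds more than the electronic barrier: the changes in zero-point energy and thermal enthalpy, and the entropy change times minus the temperature. This step's barrier is 22.9 kcal/mol in electronic energy and 37.4 kcal/mol in free energy: a correction of +14.5 kcal/mol. The entropy term alone comes to +13.8 kcal/mol: at the saddle point two molecules move as one unit, and free motion has turned into vibration. +14.6 kcal/mol is the median correction over 153 of the class's steps, and +13.8 kcal/mol to +15.5 kcal/mol holds four in five of them; the step told here lies inside that range. On a further step of the class add 14.6 kcal/mol to the electronic barrier and keep a margin of 0.9 kcal/mol: that held in at least four of five counted steps. Tried on this step: 22.9 kcal/mol and 14.6 kcal/mol add up to 37.5 kcal/mol; the calculation gives 37.4 kcal/mol: 0.1 kcal/mol off, inside the margin. This step's electronic barrier is better taken from ωB97M-V/def2-TZVP, which on the same geometries gives 30.5 kcal/mol.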